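In `FC(F)(F)/[C:8](=[CH:6]\CCCC[CH:2]=[CH2:4])[CH:3]=[CH2:7]>>FC(F)(F)[C:8]1=[CH:3][CH2:7][CH2:4][C@H:2]2CCCC[C@@H:6]21` the bonds to make are C6-C2 and C7-C4. The step drawn here, read from left to right, is an intramolecular Diels-Alder reaction. Every atom of the reactant stays in the product. Three double bonds give way to pay for the two new bonds: C6-C8 drops to a single bond, C3-C7 drops to a single bond, and C2-C4 drops to a single bond. C8-C3, drawn as a single bond in the reactant, rises to a double bond.

The reactant is one open-chain molecule that carries both partners. The diene is the run of atoms C6, C8, C3 and C7, with C6 and C7 as its two ends. C7 is a methylene end with two hydrogens. C6 bears one hydrogen and a chain of four methylene groups. C8, an inner diene carbon, carries the trifluoromethyl group, and C3, the other inner carbon, bears one hydrogen. The chain ends at the alkene C2-C4, where C2 bears one hydrogen and C4 is a methylene end. The chain therefore ties diene end C6 to alkene carbon C2.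

In the product, the new bonds C6-C2 and C7-C4 close a six-membered ring of C8, C3, C7, C4, C2 and C6, whose one double bond is C8-C3, with the trifluoromethyl group on C8. A second six-membered ring, made of C2, C6 and the four methylene groups, shares the C2-C6 bond with it. C2 and C6 each bear one hydrogen and are stereocentres as drawn, and C7 and C4 are ring methylene groups.

Electronic energies in the gas phase, barriers from the reactant at its lowest located minimum; both levels on geometries from B3LYP-D3(BJ)/def2-SVP. 14.8 kcal/mol at B3LYP-D3(BJ)/def2-SVP, 20.5 kcal/mol at ωB97M-V/def2-TZVP: this step's barrier moves by +5.7 kcal/mol between the two. Of its class 329 steps are computed alike: for them that move has a median of +5.0 kcal/mol, and eight of ten lie between +4.1 kcal/mol and +6.1 kcal/mol: this step lies inside that span. What to allow for on a next step of this class computed alike: 1.1 kcal/mol around the barrier at B3LYP-D3(BJ)/def2-SVP with the class's median added, as in eight of ten or more of these steps. For this step the sum is 19.8 kcal/mol and the barrier at ωB97M-V/def2-TZVP 20.5 kcal/mol: 0.7 kcal/mol apart, within the allowance.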